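The structures in question are `N(C(OC[C@H]1C=CC[N:9](C)C1)=O)c1cccc(C)c1.c1(F)ccc(cc1)[CH2:1][Br:2]>>Cc1cccc(NC(=O)OC[C@H]2C=CC[N@@+:9](C)([CH2:1]c3ccc(F)cc3)C2)c1.[Br-:2]`. The forecaster's first thought was that two neutral partners would become a separating ion pair, and that only the attraction within that pair would stabilise the growing charge. In kind, the step is a substitution of halide by a tertiary amine. The substrate has a six-membered ring holding one carbon-carbon double bond. Its ring nitrogen N9 bears a methyl group, and a carbamate side chain stands on the ring. In the fluorobenzyl bromide, C1 carries the bromine and the fluorinated benzene ring. N9-C1 forms and C1-Br2 breaks, and the product has a formal positive charge on N9 beside a bromide anion.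

N9 was expected to be a reasonably nucleophilic and polarisable amine. C1 should conjugate with the attached ring at the transition state, and bromide should be a good leaving group. These features were thought to lower the barrier. The para fluorine should matter little. The forecaster reasoned that the nitrogen-hydrogen group of the side chain could fold toward the departing bromide and stabilise the developing anion. The forecaster judged that the barrier would then consist mainly of the electronic cost of charge separation. For the geometry, the forecaster reasoned that charge transfer would have to progress far before the ions could stabilise each other, so C1-Br2 should be strongly stretched from its normal length. The forecaster pictured the forming N9-C1 bond as clearly longer than a finished bond.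

Behind structures and energies stands OrbMol v2, a neural network potential. For the numbers that follow, energies are gas-phase free energy (low modes treated after Grimme, 298 K, 1 atm), counted from the complex of the two partners, where nothing else is named. The calculation arrives at a 28.0 kcal/mol barrier. The blind guess of 16.0 kcal/mol for the barrier lay 12.0 kcal/mol too low. For the bonds, charges and Wiberg bond orders are those of GFN2-xTB. The saddle point shows N9-C1 with a bond order of 0.35 at the saddle and C1-Br2 with a bond order of 0.45. On the nitrogen side, the optimised structures give N9-C1 at 1.53 Å at the product end of the path and N9-C1 measuring 1.98 Å in the transition state. The guess of 2.08 Å for N9-C1 ended up 0.10 Å too long. The bromine side has C1-Br2 of length 1.96 Å at the path's start and C1-Br2 measuring 2.57 Å at the saddle point. The forecast of 2.52 Å for C1-Br2 ended up 0.05 Å too short. The barrier belongs to a single starting conformer. The potential was trained to match ωB97M-V in def2-TZVPD.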